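The forecaster pictured a four-centre exchange on first seeing the two reactants, with every change confined to one small ring. The structures themselves are `[H]/N=[CH:4]\[N:8](C)C=C` and `N=[CH2:5]` on the reactant side, and `[H]/N=[CH:5]\[CH:4]=N/[H]` with `C=C[NH:8]C` on the product side. Read off the drawings, C5-C4 forms and N8-H5 forms, while H5-C5 breaks and N8-C4 breaks. The four reacting atoms, C4, C5, H5 and N8, make up a ring of four atoms at the transition state.

The forecaster reasoned that the orbitals of two breaking and two forming sigma bonds could not all overlap well at once in such a ring. It reasoned that the hydrogen would have to bridge carbon and nitrogen at bent, elongated contacts. The forecaster argued that donation from the amino nitrogen into the neighbouring carbon should strengthen the very linkage that has to break, and that this should add to the cost. The forecaster judged that conjugation in the two products would compensate only in part. A very high barrier was therefore expected, of the kind the forecaster thought typical for thermal four-centre exchanges lacking polar assistance. The forecaster assumed that the two sides would lie close in energy. The forecaster concluded that the transition state should be central, with the new carbon-carbon contact partly formed, the carbon-nitrogen bond stretched and the hydrogen roughly shared.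

Geometry is the natural place to begin with the calculation. The saddle point shows 2.21 Å for C5-C4 and 1.11 Å for N8-H5 and 1.72 Å for H5-C5 and 1.65 Å for N8-C4 at the transition state. For the electronic side of the same picture, bond orders are Wiberg bond orders in the IAO basis and charges are IAO charges, at B3LYP-D3(BJ)/def2-SVP on the data set's geometries. The two forming contacts can be set side by side: the bond order of C5-C4 at the transition state, 0.31, is smaller than that of N8-H5, 0.60. For the two breaking bonds, the bond order of H5-C5 at the transition state, 0.22, is smaller than that of N8-C4, 0.70. By both distance and bond order, the hydrogen lies further towards N8 than in the forecast, which had it roughly shared. On the hydrogen and the heavy-atom bond it leaves behind: at the transition state, H5-C5 is further along than N8-C4. On the new carbon-carbon contact: at the transition state, C5-C4 is less advanced than N8-H5. The ring as a whole is described by one figure: on average the four forming and breaking bonds stand at 52% of their change in bond order at the transition state. The charges in the ring are -0.28 e on C5 and 0.26 e on H5.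

The question of height needs a convention: the level is B3LYP-D3/TZVP in the gas phase and the energies are given in electronic energy, unless something else is named; a barrier is counted from the separate reactants, each as the data set optimised it on its own. The RGD1 data set reports no path followed from this saddle point at a DFT level; it assigned the saddle point to this reaction with a trained classifier; the energies, at B3LYP-D3/TZVP, are the set's own, and the bond orders and charges are ours, at B3LYP-D3(BJ)/def2-SVP on the set's geometries. What is shown, then, is one saddle point and the two sides assigned to it. The calculation gives a 79.1 kcal/mol barrier in electronic energy at B3LYP-D3/TZVP in the gas phase (above the separate reactants, each as the data set optimised it on its own). Between the two sides the calculation gives a reaction energy in electronic energy at B3LYP-D3/TZVP in the gas phase (between the molecules of the two sides, each as the data set optimised it on its own) that comes to 2.9 kcal/mol. For the back reaction the calculation gives a reverse barrier in electronic energy at B3LYP-D3/TZVP in the gas phase (above the separate products, each as the data set optimised it on its own) that comes to 76.2 kcal/mol.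

The verdicts can now be taken item by item. On the character of the transition state: the blind forecast that the transition state would be central holds: this is a central transition state. On the forming carbon-carbon contact: the blind forecast of 2.10 Å for C5-C4 at the transition state came out 0.11 Å too short, which counts as a hit. On the breaking carbon-nitrogen bond: the forecast of 1.90 Å for N8-C4 came out 0.25 Å too long. On the barrier: the blind forecast of 58.0 kcal/mol for the barrier in electronic energy at B3LYP-D3/TZVP in the gas phase (above the separate reactants, each as the data set optimised it on its own) came out 21.1 kcal/mol too low.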